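`Cl[C:4]#[CH:6].C[B:7](C)[Cl:3]`

On one side, C4 carries a chlorine and its neighbour C6 carries a hydrogen, with a triple bond between them. On the other side, B7 carries two methyl groups and the chlorine Cl3. The step as drawn is `Cl[C:4]#[CH:6].C[B:7](C)[Cl:3]>>C[B:7](C)/[C:4](Cl)=[CH:6]\[Cl:3]`.

The step drawn here, read from left to right, is a haloboration of an alkyne, boron and the halogen adding to one side over four centres.

Which bonds must change? C4-B7 forms, C6-Cl3 forms and B7-Cl3 breaks. C4-C6 is drawn triple on the left and double on the right.

What should the structures alone lead one to expect for the climb? The forecaster reasoned that boron should reach the triple bond first and polarise it. It thought that positive charge would build on C6, the carbon that boron does not bond to. It reasoned that the chlorine on C4 could ease such charge only on C4. The forecaster expected the two methyl groups to make boron a weaker electrophile. The stretching of the boron-chlorine bond should add to the cost as Cl3 swings toward C6. The forecaster concluded that all of this should raise the barrier.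

And the energy of the whole step? The forecaster reasoned that the new sigma bonds to carbon should outweigh the pi bond lost. It thought that the lost chlorine-to-boron back-donation would trim that gain.

How high does the saddle point stand? Unless something else is named, an energy here is an electronic energy at ωB97M-V/def2-TZVP on geometries from B3LYP-D3(BJ)/def2-SVP in the gas phase, and a barrier is counted from the separated molecules. The calculation arrives at a 21.6 kcal/mol barrier in electronic energy above the separated molecules at ωB97M-V/def2-TZVP//B3LYP-D3(BJ)/def2-SVP in the gas phase. The blind forecast of 30.0 kcal/mol for the barrier in electronic energy above the separated molecules at ωB97M-V/def2-TZVP//B3LYP-D3(BJ)/def2-SVP in the gas phase was 8.4 kcal/mol too high.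

What becomes of that figure in other kinds of energy? First comes a 22.5 kcal/mol barrier in electronic energy with zero-point energy above the separated molecules at ωB97M-V/def2-TZVP//B3LYP-D3(BJ)/def2-SVP in the gas phase. Next comes a 21.6 kcal/mol barrier in enthalpy above the separated molecules at ωB97M-V/def2-TZVP//B3LYP-D3(BJ)/def2-SVP in the gas phase. The free energy brings a 34.2 kcal/mol barrier in free energy (harmonic, 1 atm) above the separated molecules at ωB97M-V/def2-TZVP//B3LYP-D3(BJ)/def2-SVP in the gas phase. A separate treatment of the low modes yields a 33.9 kcal/mol barrier in free energy (low modes after Grimme, 1 atm) above the separated molecules at ωB97M-V/def2-TZVP//B3LYP-D3(BJ)/def2-SVP in the gas phase.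

For a dissolved species, the standard state of a free energy is the fixed reference concentration at which that species is counted. The change of standard state brings a 32.3 kcal/mol barrier in free energy (harmonic, 1 M) above the separated molecules at ωB97M-V/def2-TZVP//B3LYP-D3(BJ)/def2-SVP in the gas phase. Its counterpart with the low modes treated separately is a 32.0 kcal/mol barrier in free energy (low modes after Grimme, 1 M) above the separated molecules at ωB97M-V/def2-TZVP//B3LYP-D3(BJ)/def2-SVP in the gas phase.

What do other levels make of the same geometries? The barrier in electronic energy above the separated molecules in the gas phase, always with the saddle point and the minima on both sides as optimised at B3LYP-D3(BJ)/def2-SVP, comes to 18.1 kcal/mol at B3LYP-D3(BJ)/def2-SVP, 17.0 kcal/mol at B3LYP-D3(BJ)/6-31G(d), 20.2 kcal/mol at M06-2X/6-31G(d), 18.1 kcal/mol at PBE0-D3(BJ)/def2-TZVP and 21.6 kcal/mol at ωB97M-V/def2-TZVP. Taken one at a time, in electronic energy in the gas phase, the change from B3LYP-D3(BJ)/def2-SVP to B3LYP-D3(BJ)/6-31G(d)//B3LYP-D3(BJ)/def2-SVP lowers the barrier, counted from the separated molecules, by 1.1 kcal/mol. Then, in electronic energy in the gas phase, the change from B3LYP-D3(BJ)/def2-SVP to M06-2X/6-31G(d)//B3LYP-D3(BJ)/def2-SVP raises the barrier, counted from the separated molecules, by 2.1 kcal/mol. Finally, in electronic energy in the gas phase, the change from B3LYP-D3(BJ)/def2-SVP to PBE0-D3(BJ)/def2-TZVP//B3LYP-D3(BJ)/def2-SVP moves the barrier, counted from the separated molecules, by 0.0 kcal/mol, which counts as about the same.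

Where does the step lead? The path has a -15.0 kcal/mol reaction energy in electronic energy between the minima at the two ends of the path at ωB97M-V/def2-TZVP//B3LYP-D3(BJ)/def2-SVP in the gas phase. The geometry's own level gives a -16.6 kcal/mol reaction energy in electronic energy between the minima at the two ends of the path at B3LYP-D3(BJ)/def2-SVP in the gas phase. The two sides have a -18.8 kcal/mol reaction energy in electronic energy between the separate, relaxed molecules of the two sides at ωB97M-V/def2-TZVP//B3LYP-D3(BJ)/def2-SVP in the gas phase. The blind forecast of -25.0 kcal/mol for the reaction energy in electronic energy between the separate, relaxed molecules of the two sides at ωB97M-V/def2-TZVP//B3LYP-D3(BJ)/def2-SVP in the gas phase was 6.2 kcal/mol too low.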